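When the diene `[CH2:3]=[CH:1][C:4](=[CH2:5])Br` meets the aldehyde `[O:2]=[CH:6]Cc1ccncc1`, which end of the diene takes the carbonyl oxygen, and what do the names endo and exo change about the barrier?

Start with the labels. The diene runs C3, C1, C4, C5, with bromine on C4, so C3 and C5 are its two ends. The aldehyde offers C6 and O2, and C6 carries the methylene group that links it to the pyridine ring.

You can join these two molecules in two ways. On the meta paths, drawn as `Br[C:4]([CH:1]=[CH2:3])=[CH2:5].c1cc(C[CH:6]=[O:2])ccn1>>Br[C:4]1=[CH:1][CH2:3][O:2][C@H:6](Cc2ccncc2)[CH2:5]1`, C5-C6 forms and C3-O2 forms. On the para paths, drawn as `Br[C:4]([CH:1]=[CH2:3])=[CH2:5].c1cc(C[CH:6]=[O:2])ccn1>>Br[C:4]1=[CH:1][CH2:3][C@@H:6](Cc2ccncc2)[O:2][CH2:5]1`, C3-C6 forms and C5-O2 forms. Take the meta drawing: C4-C1 rises to a double bond, and C5-C4, C1-C3 and C6-O2 each drops to a single bond. Each way closes a six-membered ring with oxygen in it and bromine on the ring's double bond. In the meta product the oxygen is bound to C3, next to C1; in the para product it is bound to C5, next to the bromine-bearing C4.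

Each way comes in an endo and an exo form, which gives four paths from the same two molecules, and at each transition state the reacting atoms form a ring of six atoms. The endo meta path and the exo meta path end at the same drawn product, `BrC1=CCO[C@H](Cc2ccncc2)C1`; the endo para path ends at `BrC1=CC[C@@H](Cc2ccncc2)OC1` and the exo para path at `BrC1=CC[C@H](Cc2ccncc2)OC1`. These para drawings are mirror images, and the hand drawn is arbitrary: each path gives both enantiomers of its product.

Two questions are open. Which pair of new bonds comes with the lower barrier, meta or para? And within each pair, does endo differ from exo?

One convention before we reach the transition states: charges are IAO charges and bond orders are Wiberg bond orders in the IAO basis, at B3LYP-D3(BJ)/def2-SVP. How far have the new bonds come at each saddle point? On average the two forming bonds stand at 41% of their change in bond order at the transition state of the endo meta path, and on average the two forming bonds stand at 41% of their change in bond order at the transition state of the exo meta path. On the para side, on average the two forming bonds stand at 43% of their change in bond order at the transition state of the endo para path, and on average the two forming bonds stand at 42% of their change in bond order at the transition state of the exo para path. Where does that place each saddle point on its path? The transition state is central in all four paths.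

Now you need the heights. Unless something else is named, barriers are counted from the separated molecules and given in electronic energy, in the gas phase, at ωB97M-V/def2-TZVP//B3LYP-D3(BJ)/def2-SVP. What does each path come to? In rising order of the barrier in electronic energy above the separated molecules at ωB97M-V/def2-TZVP//B3LYP-D3(BJ)/def2-SVP in the gas phase: the endo meta path, 23.1 kcal/mol, and the exo meta path, 23.1 kcal/mol, about the same; the endo para path, 24.2 kcal/mol; the exo para path, 25.4 kcal/mol.

Can you separate the two meta paths? The barrier in electronic energy above the separated molecules at ωB97M-V/def2-TZVP//B3LYP-D3(BJ)/def2-SVP in the gas phase of the exo meta path and that of the endo meta path lie 0.0 kcal/mol apart, which counts as about the same. Here the exo meta path and the endo meta path lie too close to name a winner. And the para paths, set against the exo meta path? The barrier in electronic energy above the separated molecules at ωB97M-V/def2-TZVP//B3LYP-D3(BJ)/def2-SVP in the gas phase of the endo para path lies 1.1 kcal/mol above that of the exo meta path. For the other para path, the barrier in electronic energy above the separated molecules at ωB97M-V/def2-TZVP//B3LYP-D3(BJ)/def2-SVP in the gas phase of the exo meta path lies 2.3 kcal/mol below that of the exo para path. Across all four paths the calculation shows a range of 2.3 kcal/mol between the lowest and the highest value of the barrier in electronic energy above the separated molecules at ωB97M-V/def2-TZVP//B3LYP-D3(BJ)/def2-SVP in the gas phase in the series.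

Now compare the transition states themselves. How even is the pair of new bonds at each saddle point? In rising order of the synchronicity at the transition state: the exo meta path, 0.82; the endo meta path, 0.88, and the exo para path, 0.89, and the endo para path, 0.91, about the same.

Next, charge. Take the diene end that bonds to C6, which is C5 on the meta paths and C3 on the para paths. On the meta side the calculation has a charge of -0.31 e on C5 at the transition state of the endo meta path, beside a charge of -0.30 e on C5 at the transition state of the exo meta path. On the para side it has a charge of -0.29 e on C3 at the transition state of the endo para path, beside a charge of -0.29 e on C3 at the transition state of the exo para path. Now O2 on the meta paths: you find a charge of -0.44 e on O2 at the transition state of the endo meta path, beside a charge of -0.45 e on O2 at the transition state of the exo meta path. On the para paths it carries a charge of -0.43 e on O2 at the transition state of the endo para path, beside a charge of -0.44 e on O2 at the transition state of the exo para path.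

What about the products? In rising order of the reaction energy in electronic energy between the separate, relaxed molecules of the two sides at ωB97M-V/def2-TZVP//B3LYP-D3(BJ)/def2-SVP in the gas phase: the endo meta path, -30.4 kcal/mol, and the exo meta path, -30.4 kcal/mol, and the endo para path, -30.0 kcal/mol, and the exo para path, -30.0 kcal/mol, about the same.

Last, beside the meta barriers you have already seen, place a barrier of 16.9 kcal/mol in electronic energy above the separated molecules at B3LYP-D3(BJ)/def2-SVP in the gas phase on the endo meta path, and a barrier of 17.1 kcal/mol in electronic energy above the separated molecules at B3LYP-D3(BJ)/def2-SVP in the gas phase on the exo meta path.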